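Groups on the reacting atoms are what I read off `COC(OC)[C@@H:5](C)[OH:6].C[CH:1]=[O:9]>>COC(OC)[C:5](C)=[O:6].C[CH2:1][OH:9]`, starting with the alcohol carbon and the carbonyl carbon. As drawn, from left to right, this step is an uncatalysed transfer of two hydrogens from an alcohol to a carbonyl group.

The alcohol is `COC(OC)[C@@H:5](C)[OH:6]`, a secondary alcohol on a three-carbon chain. Its carbinol carbon, C5, carries a methyl group, the hydroxyl oxygen O6 with its hydrogen H6, a hydrogen H5, and a neighbouring carbon that holds two methoxy groups and one hydrogen. Those two methoxy groups on one carbon make an acetal, and it stands directly beside the reacting carbon. C5 has four different groups on it, and it is drawn as a single stereocentre.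

The carbonyl partner is `C[CH:1]=[O:9]`, acetaldehyde. Its carbonyl carbon, C1, carries a methyl group and one hydrogen, and it is double-bonded to O9. Neither molecule holds a ring, and neither carries a formal charge.

Two hydrogens change partners between these molecules. H5 starts on carbon and ends on carbon: H5-C5 breaks and H5-C1 forms. H6 starts on oxygen and ends on oxygen: O6-H6 breaks and H6-O9 forms. Between the same atoms, C5-O6 rises to a double bond and C1-O9 drops to a single bond.

On the product side, C5 is the carbonyl carbon of the ketone `COC(OC)C(C)=O`, and its stereocentre is gone. C1 is now the carbon of `C[CH2:1][OH:9]`, ethanol, bearing two hydrogens and the hydroxyl oxygen O9. The acetal carbon, its methoxy groups and both methyl groups appear unchanged.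

Electronic energies in the gas phase, barriers from the separated molecules; both levels on geometries from B3LYP-D3(BJ)/def2-SVP. This step's barrier reads 23.9 kcal/mol at B3LYP/def2-SVP and 18.7 kcal/mol at B3LYP-D3(BJ)/def2-SVP, a move by -5.2 kcal/mol. That move has a median of -5.2 kcal/mol in its class (51 steps computed alike) and runs from -6.9 kcal/mol to -4.1 kcal/mol in eight of ten: this step lies inside that span. Add the class's median to a barrier at B3LYP/def2-SVP: in eight of ten or more of these steps the sum lay within 1.7 kcal/mol of the barrier at B3LYP-D3(BJ)/def2-SVP; on a next step of the class allow for as much. On this step itself 23.9 kcal/mol with the median added gives 18.7 kcal/mol, 0.0 kcal/mol from the 18.7 kcal/mol at B3LYP-D3(BJ)/def2-SVP: within that allowance; without the median added the miss is 5.2 kcal/mol; this step is itself among the 51 steps counted. With the geometries unchanged, a better level, ωB97M-V/def2-TZVP, gives this step a barrier of 28.1 kcal/mol.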